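`[CH2:7]=[O+:4][O-:8].CC(C)(C)[CH:3]=[CH2:1]>>CC(C)(C)[CH:3]1[CH2:7][O:4][O:8][CH2:1]1`

`[CH2:7]=[O+:4][O-:8].c1coc([CH:3]=[CH2:1])c1>>c1coc([CH:3]2[CH2:7][O:4][O:8][CH2:1]2)c1`

One class holds both reactions shown: taken from left to right as drawn, either one is a 1,3-dipolar cycloaddition of a carbonyl oxide to an alkene.

One swap separates the two drawings: the tert-butyl group of the tert-butyl member is a 2-furyl group in the 2-furyl member. The rest is common to both, so I write it once. Each left-hand side has two separate molecules. One is the carbonyl oxide, a chain C7, O4, O8 with a positive formal charge on O4 and a negative one on O8; the other is the alkene, with its double bond between C3 and C1. Each right-hand side is one neutral molecule containing a saturated five-membered ring of three carbons and two oxygens. Read round the ring, the atoms run C3, C7, O4, O8, C1, then back to C3. Two bonds form: C7-C3 and O8-C1. C7-O4 drops to a single bond, and so does C3-C1. Both formal charges are gone on the right. The changed group sits directly on C3, an atom whose bonds change: on the left C3 is a carbon of the double bond, on the right a ring carbon. The tert-butyl group is attached through its central carbon, which carries three methyl groups; the 2-furyl group through the furan carbon next to the furan oxygen.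

Neither the kind of energy nor the level changes: each number is an electronic reaction energy at B3LYP-D3(BJ)/def2-SVP; which member has the lower, that is the more negative, reaction energy is said only for differences above 1.0 kcal/mol; for both members the reaction energy is taken between the separate, relaxed molecules of the two sides, right-hand side less left-hand side; reactants and products keep their gas-phase structures, and the solvent model is applied to these in a single-point calculation.

For the reaction energy in the gas phase the calculation returns -66.7 kcal/mol for the tert-butyl member and -62.3 kcal/mol for the 2-furyl member; the two differ by 4.4 kcal/mol, with the tert-butyl member the lower.

In a conductor-like polarizable continuum model of acetonitrile, -63.0 kcal/mol is computed as the reaction energy of the tert-butyl member, -58.0 kcal/mol as that of the 2-furyl member, so that the tert-butyl member lies 5.0 kcal/mol lower.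

The difference, the 2-furyl member's reaction energy less the tert-butyl member's, is what a formal exchange would cost or give: the 2-furyl member's reaction forwards together with the tert-butyl member's backwards.

The shifts from the gas phase to the conductor-like model of acetonitrile are +3.7 kcal/mol (the tert-butyl member) and +4.3 kcal/mol (the 2-furyl member); with its sign, the difference is +4.4 kcal/mol before and +5.0 kcal/mol after the change, 0.6 kcal/mol apart.

Within the class (196 counted pairs from 175 reactions), a reaction energy shifts by 4.6 kcal/mol in the median, a difference by 0.6 kcal/mol (sizes only); eight in ten differences change by 1.1 kcal/mol at most; a lower member can be named in the gas phase in 136 pairs: in the conductor-like model of acetonitrile the same member is lower in 127, the other in none, and the call is too close in 9; this pair is part of that count.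

In the case of one more pair from this class, take the difference as it stands in the gas phase and use that value in the conductor-like model of acetonitrile: eight pairs out of ten stay within 1.1 kcal/mol; the ranking is kept in 127 of 136 ranked pairs; one reaction energy alone shifts by 4.6 kcal/mol in the median, at least double the 0.6 kcal/mol of a difference; the counts compare one setting with the other and give no verdict on the continuum model.

This pair's own difference changes by 0.6 kcal/mol between the two settings, within the rule's 1.1 kcal/mol; the tert-butyl member stays the lower member, in the gas phase and in the conductor-like model of acetonitrile.

How often such an estimate holds was counted on some computed cases of the class; for further cases it may hold less often.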